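Bonds to make and break in `C[S@:3](=[O:4])[CH2:1]/[CH:6]=[CH:8]/c1ccc(Cl)cc1>>C[S:3][O:4][C@@H:8](c1ccc(Cl)cc1)[CH:6]=[CH2:1]`: C8-O4 forms, C1-S3 breaks. The step drawn here, read from left to right, is a [2,3]-sigmatropic rearrangement of an allylic sulfoxide or selenoxide (the Mislow-Evans type).

The reactant is an open-chain sulfoxide with one benzene ring. S3 carries a methyl group, the oxygen O4 and the methylene carbon C1, and it is a stereocentre as drawn. From C1 the chain runs to C6 and on to C8. The double bond between C6 and C8 is drawn trans, each of these two carbons has one hydrogen, and C8 also carries the para-chlorophenyl ring. O4 is bonded to sulfur alone and has no carbon partner yet. C1 and C8 are the two ends of the three-carbon allyl unit: sulfur sits on C1, and the new link from oxygen goes to C8, at the other end. No bond of the methyl group or of the aryl ring changes.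

In the same step, three further bonds change order. C8-C6 drops to a single bond, C6-C1 rises to a double bond, and S3-O4 drops to a single bond. At the saddle point the reacting atoms S3, O4, C8, C6 and C1 form a ring of five atoms.

The product is a sulfenate ester. C8 is now a stereocentre bearing O4, the aryl ring, a hydrogen and a vinyl group with C1 as its terminal methylene, and S3 is left with the methyl group and O4.

Both barriers are electronic energies in the gas phase, counted from the reactant at its lowest located minimum, on geometries from B3LYP-D3(BJ)/def2-SVP. The barrier of this step: 13.3 kcal/mol at B3LYP-D3(BJ)/def2-SVP; 26.3 kcal/mol at ωB97M-V/def2-TZVP; the move, +13.0 kcal/mol. Over 63 steps of the class, computed alike, that change has a median of +12.1 kcal/mol; its middle eight tenths run from +7.2 kcal/mol to +13.2 kcal/mol: this step lies inside that span. The barrier at B3LYP-D3(BJ)/def2-SVP with the class's median added came within 4.9 kcal/mol of the barrier at ωB97M-V/def2-TZVP in eight of ten or more of these steps: allow for as much on a next step of the class. For this step the sum is 25.4 kcal/mol and the barrier at ωB97M-V/def2-TZVP 26.3 kcal/mol: 0.9 kcal/mol apart, within the allowance; taken as it is, the barrier at B3LYP-D3(BJ)/def2-SVP misses that at ωB97M-V/def2-TZVP by 13.0 kcal/mol; this step is one of the 63 steps counted.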